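How high is the barrier for this step, and what does its transition state look like?

Let us begin with what the forecaster could see, and what it could not. It had the structures, the bonds that change, the level and the medium. It had no number from the calculation, so everything it said came from reading the drawing.

Here is the step as drawn: `C[c:5]1[n:1][n:11][cH:2][n:9][n:10]1.CC(=O)N[C:8](C)=[CH2:7]>>CC(=O)N[C@@:8]1(C)[C@:5]2(C)[N:1]=[N:11][C@@H:2]([N:9]=[N:10]2)[CH2:7]1`. The step drawn here, read from left to right, is a Diels-Alder reaction of an azine with an alkene. Partner A is `C[c:5]1[n:1][n:11][cH:2][n:9][n:10]1`, which bears N1, C2, C5, N9, N10 and N11, and partner B is `[CH2:7]=[C:8](C)NC(C)=O`, which bears C7 and C8.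

Read the drawing slowly. Partner A is a six-membered ring with four nitrogen atoms and two carbon atoms. A methyl group sits on C5, and a hydrogen sits on C2. In partner B, C7 is the methylene end of the double bond, and C8 carries a methyl group and an amide nitrogen. Two bonds form, C5-C8 and C2-C7. C8-C7 drops to a single bond, and the product has double bonds at N1-N11 and N10-N9.

Now the forecaster's reasoning. The forecaster reasoned that the amide nitrogen would push electron density onto C7. It reasoned that C2 would be the more electrophilic and more accessible ring carbon. The forecaster expected C7 to attack C2, and it expected C2-C7 to be the shorter new bond at the transition state. It reasoned that C5-C8 would stay markedly longer, since that bond would join two carbons that each bear a methyl group. For the height, the forecaster thought that a reactive ring and an electron-rich alkene would keep the barrier down, and that the methyl groups at the C5-C8 end would push it up somewhat. The forecaster concluded that the transition state should be early, since forming two new bonds would release a lot of energy and would cost the ring only a limited amount.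

Now to the calculation. The setting, unless another is named: electronic energy, ωB97M-V/def2-TZVP//B3LYP-D3(BJ)/def2-SVP, the gas phase, with a barrier measured from the separated molecules. Comparing the two ends of the step, the calculation finds a -22.8 kcal/mol reaction energy at ωB97M-V/def2-TZVP//B3LYP-D3(BJ)/def2-SVP in the gas phase, in electronic energy, between the separate, relaxed molecules of the two sides.

What does it cost to bend the two partners into their shape at the transition state, and what do they get back? The 20.9 kcal/mol of electronic energy to distort partner A, the 12.3 kcal/mol of electronic energy to distort partner B and the electronic interaction energy of -25.2 kcal/mol between them add up to the barrier of 8.0 kcal/mol in electronic energy above the separated molecules at B3LYP-D3(BJ)/def2-SVP in the gas phase. Which pair of frontier orbitals stands nearest? The gap from the HOMO of partner A to the LUMO of partner B at B3LYP-D3(BJ)/def2-SVP, 6.4 eV, is larger than the gap from the HOMO of partner B to the LUMO of partner A at B3LYP-D3(BJ)/def2-SVP, 3.1 eV.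

Two continuum models offer a check on the medium. At B3LYP-D3(BJ)/def2-SVP, in electronic energy, the SMD (solvation model based on density) continuum model of acetonitrile in place of the gas phase moves the barrier, counted from the separated molecules, by 0.1 kcal/mol: the two values count as about the same. At B3LYP-D3(BJ)/def2-SVP, in electronic energy, the SMD (solvation model based on density) continuum model of toluene in place of the gas phase raises the barrier, counted from the separated molecules, by 2.0 kcal/mol.

What about the functional and the basis set? With the saddle point and the minima on both sides kept as optimised at B3LYP-D3(BJ)/def2-SVP, the barrier in electronic energy above the separated molecules in the gas phase comes to 8.0 kcal/mol at B3LYP-D3(BJ)/def2-SVP, 11.0 kcal/mol at M06-2X/6-311+G(d,p), 5.0 kcal/mol at PBE0-D3(BJ)/def2-SVP, 8.9 kcal/mol at PBE0-D3(BJ)/def2-TZVP and 14.6 kcal/mol at ωB97M-V/def2-TZVP. The blind forecast of 13.0 kcal/mol for the barrier in electronic energy above the separated molecules at ωB97M-V/def2-TZVP//B3LYP-D3(BJ)/def2-SVP in the gas phase was 1.6 kcal/mol too low, which counts as a hit.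

Turning to the geometry of the transition state, the optimised structure has C5-C8 measuring 2.61 Å at the transition state. The forecast of 2.90 Å for C5-C8 was 0.29 Å too long. The other new bond shows C2-C7 measuring 1.89 Å. The forecast of 2.12 Å for C2-C7 was 0.23 Å too long.

That leaves the question of how far the whole change has gone at this point. The bond orders are of Wiberg's kind, in the IAO basis and the charges are IAO charges, at B3LYP-D3(BJ)/def2-SVP. The new bonds appear with a C5-C8 bond order of 0.17 at the transition state and a C2-C7 bond order of 0.54. On the alkene side the structure has a C8-C7 bond order of 1.36. Between the nitrogen atoms it has an N1-N11 bond order of 1.58 and an N10-N9 bond order of 1.56. C5-C8 stands at 19% of its change in bond order, and C2-C7 stands at 56% of its change in bond order. The two forming bonds have made 37% of their change in bond order on average. The blind forecast that the transition state would be early holds: the saddle point is early.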